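Question: for the step `C[CH:3]=[O:1].C[C:9](=O)[NH2:2]>>C[C@H:3]([O:1][C:9](C)=O)[NH2:2]`, how does the computed barrier differ among the levels applied to it?

Answer. Start with the drawn structures. In `C[CH:3]=[O:1]` the carbonyl carbon C3 carries a methyl group and a hydrogen and is doubly bonded to O1. In `C[C:9](=O)[NH2:2]` the carbonyl carbon C9 carries a methyl group, its own carbonyl oxygen and the amino nitrogen N2. In the product `C[C@H:3]([O:1][C:9](C)=O)[NH2:2]` the amino group sits on C3, and O1 links C3 to the acetyl carbon C9. Reading one side against the other gives the list of changes. N2-C3 forms. C9-O1 forms. C9-N2 breaks. C3-O1 drops to a single bond. The acetyl group thus passes from nitrogen to oxygen while the nitrogen passes to the aldehyde carbon. At the saddle point the reacting atoms O1, C3, N2 and C9 form a ring of four atoms.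

The saddle point and the minima on both sides were optimised at B3LYP-D3(BJ)/def2-SVP in the gas phase; every other level is a single point on those geometries. As for the convention, what follows is electronic energy at B3LYP-D3(BJ)/def2-SVP in the gas phase wherever nothing else is named, with each barrier counted from the separated molecules.

What is open is this: which way, and by how much, does each of the other levels shift the barrier, and how high does the barrier stand at each?

The shifts come first, in the order of the levels' names. With the same basis set, going from B3LYP-D3(BJ)/def2-SVP to B3LYP/def2-SVP//B3LYP-D3(BJ)/def2-SVP, in electronic energy in the gas phase, raises the barrier, counted from the separated molecules, by 4.9 kcal/mol. Next, going from B3LYP-D3(BJ)/def2-SVP to M06-2X/def2-TZVP//B3LYP-D3(BJ)/def2-SVP, in electronic energy in the gas phase, raises the barrier, counted from the separated molecules, by 1.5 kcal/mol. Finally, going from B3LYP-D3(BJ)/def2-SVP to ωB97M-V/def2-TZVP//B3LYP-D3(BJ)/def2-SVP, in electronic energy in the gas phase, raises the barrier, counted from the separated molecules, by 1.2 kcal/mol.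

Now the barriers themselves, in the same order. According to the calculation, the barrier in electronic energy above the separated molecules in the gas phase, always with the saddle point and the minima on both sides as optimised at B3LYP-D3(BJ)/def2-SVP, comes to 34.5 kcal/mol at B3LYP-D3(BJ)/def2-SVP, 39.4 kcal/mol at B3LYP/def2-SVP, 36.0 kcal/mol at M06-2X/def2-TZVP and 35.7 kcal/mol at ωB97M-V/def2-TZVP.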